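Which bonds must be made and broken, and between which named atoms, in the step `[CH3:3][OH:5].FC(F)(F)[C:1](c1ccccc1Cl)=[O:7]>>[CH2:3]=[O:5].FC(F)(F)[C@H:1](c1ccccc1Cl)[OH:7]`?

As drawn, from left to right, this step is an uncatalysed transfer of two hydrogens from an alcohol to a carbonyl group.

Two bonds have to be made, H3-C1 and H5-O7, and two have to be broken, H3-C3 and O5-H5. In the same step C3-O5 rises to a double bond and C1-O7 drops to a single bond.

The alcohol is methanol, `[CH3:3][OH:5]`. Its carbon C3 bears O5, H3 and two unnamed hydrogens, and its oxygen O5 bears C3 and H5. The carbonyl partner is a ketone, `[O:7]=[C:1](c1ccccc1Cl)C(F)(F)F`. Its carbonyl carbon C1 has three neighbours: O7, the carbon of a trifluoromethyl group and one carbon of a benzene ring. That ring bears a chlorine on the ring carbon next to the one joined to C1, the ortho position. O7 is bonded to C1 alone and bears no hydrogen. No atom in either molecule carries a formal charge.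

The two hydrogens start on different atoms of methanol, H3 on carbon and H5 on oxygen. H3 ends on the carbonyl carbon and H5 on the carbonyl oxygen. The reacting atoms are thus six: C3, O5, H5, H3, C1 and O7. The trifluoromethyl group, the benzene ring, the chlorine and the two unnamed hydrogens on C3 keep their bonds as drawn.

The products are formaldehyde, `[CH2:3]=[O:5]`, and the secondary alcohol `[OH:7][C@@H:1](c1ccccc1Cl)C(F)(F)F`. In the alcohol C1 has four different neighbours, among them the new H3, and is a stereocentre, drawn as one of its two mirror forms; O7 is now a hydroxyl oxygen bearing the former H5.

Both barriers count from the separated molecules, at B3LYP-D3(BJ)/def2-SVP, with geometries and harmonic frequencies of that level, as ideal gases at 298.15 K and 1 atm each; in this class two molecules meet at the saddle point. A Gibbs free energy of activation adds to the electronic barrier the changes in zero-point energy, thermal enthalpy and, times minus the temperature, entropy. This reaction's barrier: 16.4 kcal/mol in electronic energy, 25.7 kcal/mol in free energy; the correction is +9.3 kcal/mol. Two molecules become one unit at the saddle point, so free motion turns into vibration: the entropy term alone comes to +13.1 kcal/mol. 91 reactions of the class are counted: their median correction is +9.7 kcal/mol, and four of five run from +8.9 kcal/mol to +10.4 kcal/mol; here it lies inside that range. Among these reactions a correction of +9.7 kcal/mol brought the electronic barrier to the one in free energy, within a margin of 0.8 kcal/mol, in at least four cases in five. Here: 26.1 kcal/mol by the sum, 25.7 kcal/mol by the calculation: 0.4 kcal/mol apart, inside the margin. With the geometries unchanged, a better level, ωB97M-V/def2-TZVP, gives this step an electronic barrier of 25.9 kcal/mol.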